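`C1C[N+:7]([O-:1])=[CH:5]C1.N#CC[C:6]#[CH:2]`

Five atoms make up the ring in which the bonds change: O1, N7 and C5 from the one molecule, C2 and C6 from the other. The reaction as drawn is `C1C[N+:7]([O-:1])=[CH:5]C1.N#CC[C:6]#[CH:2]>>N#CC[C:6]1=[CH:2][C@H:5]2CCC[N:7]2[O:1]1`.

The left-hand molecule, `[O-:1][N+:7]1=[CH:5]CCC1`, is a five-membered ring. Its N7 carries O1 and a double bond to C5; N7 bears the positive formal charge and O1 the negative one. The other molecule, `[CH:2]#[C:6]CC#N`, ends in a triple bond: C2 is the terminal carbon, and C6 carries a methylene group, which in turn carries the cyano group.

As drawn, from left to right, this step is a 1,3-dipolar cycloaddition of a nitrone to an alkyne.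

Two bonds form, C5-C2 and O1-C6. The new bond from C5 goes to the terminal carbon C2, and the new bond from O1 goes to C6, the carbon that bears the methylene group. C5-N7 drops to a single bond. C2-C6 is drawn triple on the left and double on the right. O1 is bonded to N7 on both sides of the arrow. The product, `N#CC[C:6]1=[CH:2][C@H:5]2CCC[N:7]2[O:1]1`, has no formal charges, and its two rings share N7 and C5. C5 keeps its hydrogen and is drawn as a stereocentre on the right.

Open at this stage are where the transition state lies, how high its barrier stands and what the reaction energy comes to. Two conventions hold for the path. For its energies, unless the sentence names something else, read every energy as electronic energy at B3LYP-D3(BJ)/def2-SVP in the gas phase and every barrier as measured from the complex of the two partners. For its bonds, bond orders are Wiberg bond orders in the IAO basis.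

How far apart do C5 and C2 stand, and O1 and C6, near the start of the stretch in which the bonds change? The point at 4% of the stretch of the path in which the bonds change has an electronic energy at B3LYP-D3(BJ)/def2-SVP in the gas phase of 9.3 kcal/mol above the complex of the two partners, with 2.63 Å for C5-C2 (bond order 0.06), 2.47 Å for O1-C6 (0.06).

Where along that stretch does the transition state lie? The transition state is reached at 41% of the stretch of the path in which the bonds change.

How high is the barrier at that point? The calculation finds a barrier that comes to 17.8 kcal/mol above the complex of the two partners, in electronic energy at B3LYP-D3(BJ)/def2-SVP in the gas phase. Beside it stands a barrier that comes to 19.5 kcal/mol above the complex of the two partners, in electronic energy at ωB97M-V/def2-TZVP//B3LYP-D3(BJ)/def2-SVP in the gas phase.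

How far have the bond changes come there? Judged by how far the bond changes have come at the transition state, 32% on average (under 40% early, over 60% late), the transition state is early; the per cent of the stretch says where it lies on the way, which is another measure. Along the path the bonds change in one stage.

Which lengths and bond orders do C5-C2 and O1-C6 reach on the product side of the transition state? The point at 75% of the stretch of the path in which the bonds change has an electronic energy at B3LYP-D3(BJ)/def2-SVP in the gas phase of 2.4 kcal/mol below the complex of the two partners, with 1.82 Å for C5-C2 (bond order 0.80), 1.70 Å for O1-C6 (0.75).

From the point at 75% of that stretch the energy has 36.3 kcal/mol yet to fall to the minimum at the product end of the path. The step has a -38.7 kcal/mol reaction energy between the minima at the two ends of the path, in electronic energy at B3LYP-D3(BJ)/def2-SVP in the gas phase.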